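Start with what sits on and beside the reacting atoms. In the six-membered ring of `C[C:7]1=[CH:8][CH2:6][CH2:9][CH:3]=[C:5]1C=O`, the neighbouring methylene carbons C6 and C9 carry only hydrogens, among them H6 on C6 and H9 on C9. Next to them stand C8 and C3, each an alkene carbon bearing one hydrogen. The methyl group sits on C7 and the formyl group on C5; these two carbons are bonded to each other, C7 is double-bonded to C8, and C5 is double-bonded to C3. The partner, `N#C/[CH:4]=[CH:11]\C#N`, is a short alkene drawn cis, and each of its carbons, C4 and C11, bears one hydrogen and one cyano group. The whole reaction as drawn is `C[C:7]1=[CH:8][CH2:6][CH2:9][CH:3]=[C:5]1C=O.N#C/[CH:4]=[CH:11]\C#N>>C[c:7]1[cH:8][cH:6][cH:9][cH:3][c:5]1C=O.N#C[CH2:4][CH2:11]C#N`.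

The step drawn here, read from left to right, is a transfer of two hydrogens from a dihydroarene to an alkene, drawn as one step.

Two bonds break, H6-C6 and C9-H9, and two form, H6-C4 and H9-C11. H6 passes from C6 to C4, and H9 passes from C9 to C11. The two ring carbons that give up hydrogen are bonded to each other, and so are the two alkene carbons that receive it. C4-C11 drops to a single bond. The products bring two new things: a benzene ring, in which C6 and C9 each bear one hydrogen, and a saturated chain, in which C4 and C11 are methylene carbons, each bearing its cyano group.

Geometries from B3LYP-D3(BJ)/def2-SVP; on them electronic energies in the gas phase, barriers from the separated molecules. Between B3LYP-D3(BJ)/def2-SVP and B3LYP-D3(BJ)/def2-TZVP this step's barrier moves by +3.5 kcal/mol: from 21.3 kcal/mol to 24.8 kcal/mol. The class's own record, 50 steps computed alike: a median move of +4.1 kcal/mol, eight of ten from +3.5 kcal/mol to +4.9 kcal/mol: this step lies at the lower edge of that span. The rule to carry over to a next step of this class computed alike: barrier at B3LYP-D3(BJ)/def2-SVP plus the class's median gives the barrier at B3LYP-D3(BJ)/def2-TZVP, within 0.8 kcal/mol for eight of ten or more of the steps counted. If nothing is added, this step's barrier at B3LYP-D3(BJ)/def2-SVP is 3.5 kcal/mol off the one at B3LYP-D3(BJ)/def2-TZVP; the class's median added gives a sum of 25.4 kcal/mol, 0.6 kcal/mol away: within the allowance. The 50 steps counted include this step. This step's barrier is better taken from ωB97M-V/def2-TZVP, which on the same geometries gives 32.2 kcal/mol.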